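`[N-:9]=[N+:8]=[O:5].CCOC[C:4]#[CH:7]`

The ethoxymethyl group sits on C4 of the triple bond and a hydrogen on C7, as drawn: `[N-:9]=[N+:8]=[O:5].CCOC[C:4]#[CH:7]>>CCOC[c:4]1[n:9][n:8][o:5][cH:7]1`. As drawn, from left to right, this step is a 1,3-dipolar cycloaddition of nitrous oxide to an alkyne.

Which molecules stand on each side? On the left, `[N-:9]=[N+:8]=[O:5]` is a chain of three atoms, N9, N8 and O5, with a formal minus charge at N9 and a formal plus charge at N8. Beside it, `[CH:7]#[C:4]COCC` is a terminal alkyne, with its ether oxygen one methylene group away from C4. On the right stands one molecule, `CCOC[c:4]1[cH:7][o:5][n:8][n:9]1`, a five-membered ring of C4, N9, N8, O5 and C7 that carries no formal charge.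

Which bonds are new, and which are gone? Two bonds form, and they close the ring. O5-C7 joins the oxygen end of the chain to the terminal carbon, and N9-C4 joins the nitrogen end to the carbon with the substituent. No pair of atoms loses its bond. O5-N8 drops to a single bond, and C4-C7 drops from a triple to a double bond.

A single level serves throughout, B3LYP-D3(BJ)/def2-SVP in the gas phase, for geometries and harmonic frequencies too; the class is one in which two molecules become one; each reaction energy is the difference between the separate, relaxed molecules of the two sides: what the product side has, less what the reactant side has; each species counts as an ideal gas at 1 atm, 298.15 K; what is called the entropy term is minus the temperature times the change of entropy: plus where entropy is lost, minus where it is gained.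

The correction of this step is +14.5 kcal/mol: its reaction energy is -45.5 kcal/mol in electronic energy and -31.0 kcal/mol in free energy.

Two molecules end as one, so free motion has turned into vibration: the entropy term alone comes to +12.1 kcal/mol; zero-point energy and thermal enthalpy make up the other +2.4 kcal/mol of the correction.

Over all 30,148 computed steps in which two molecules become one, whatever their class, none larger than 28 non-hydrogen atoms, the middle one of the corrections is +18.1 kcal/mol; four in five stay between +16.0 kcal/mol and +19.8 kcal/mol; so the rule by the count of molecules reads, for a step of no known class: its electronic reaction energy plus 18.1 kcal/mol, with 2.1 kcal/mol as the margin. The margin is too narrow for some kinds of joining, though, whose correction is only about 15 kcal/mol.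

Taken by itself, this class has 119 counted steps with a median correction of +15.0 kcal/mol, and +14.5 kcal/mol to +16.3 kcal/mol holds four in five; this step's own correction lies at the lower end of that range.

The class's rule gives a further step's reaction energy in free energy as its electronic reaction energy plus 15.0 kcal/mol, and its margin is 1.3 kcal/mol (how far that range reaches from its median: at least four in five of the counted steps stay within that margin); it is the correction's spread that the margin measures: how accurate the reaction energy is at this level is another matter.

This step by the count of molecules: -27.4 kcal/mol, against -31.0 kcal/mol from the calculation, a gap of 3.6 kcal/mol, outside the count's margin of 2.1 kcal/mol.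

The class's rule yields -45.5 kcal/mol plus 15.0 kcal/mol, that is -30.5 kcal/mol, and leaves 0.5 kcal/mol to the computed -31.0 kcal/mol: inside the class's margin of 1.3 kcal/mol; of the two the class's rule lands nearer.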